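`CC[N+:6](=[CH2:5])[O-:3].CCC(=O)/[CH:8]=[CH:9]\C`

The bonds to be made are C5-C8 and O3-C9, in the reaction `CC[N+:6](=[CH2:5])[O-:3].CCC(=O)/[CH:8]=[CH:9]\C>>CCC(=O)[C@@H:8]1[CH2:5][N:6](CC)[O:3][C@@H:9]1C`. The C5-N6 double bond and the C8-C9 double bond each drop to a single bond in the same step. One partner, `CC[N+:6](=[CH2:5])[O-:3]`, carries C5 as a methylene end doubly bonded to N6; N6 bears the ethyl group and a formal positive charge, and O3, singly bonded to N6, bears a formal negative charge. The other partner, `CCC(=O)/[CH:8]=[CH:9]\C`, has its double bond between C8 and C9: C8 carries the propanoyl group and one hydrogen, and C9 carries the methyl group and one hydrogen. Each end of the chain of C5, N6 and O3 takes one carbon of that double bond, so a ring closes. The product `CCC(=O)[C@@H:8]1[CH2:5][N:6](CC)[O:3][C@@H:9]1C` holds a five-membered ring of C8, C5, N6, O3 and C9. In it C5 is a ring methylene between N6 and C8, C9 stands between O3 and C8, and N6 keeps the ethyl group. N6 and O3 stay bonded to each other, and neither formal charge remains.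

The step drawn here, read from left to right, is a 1,3-dipolar cycloaddition of a nitrone to an alkene. The transition state followed here is endo, with the propanoyl group as reference group, and s-cis at the carbonyl group on C8. Throughout, the level is B3LYP-D3(BJ)/def2-SVP in the gas phase, the energies are given in electronic energy and a barrier is counted from the complex of the two partners, unless something else is named. The bond orders are of Wiberg's kind, in the IAO basis and the charges are IAO charges.

Along the path, the pairs of atoms to watch are C5 with C8 and O3 with C9. 24% of the way along the stretch of the path in which the bonds change, the electronic energy at B3LYP-D3(BJ)/def2-SVP in the gas phase lies 6.5 kcal/mol above the complex of the two partners; C5-C8 measures 2.58 Å (bond order 0.10), O3-C9 measures 2.23 Å (0.18). Where does the transition state lie? The transition state lies at 53% of the stretch of the path in which the bonds change. How high does it stand above the complex of the two partners? The climb comes out as an 11.8 kcal/mol barrier at B3LYP-D3(BJ)/def2-SVP in the gas phase, in electronic energy, above the complex of the two partners. Beside it stands a 13.7 kcal/mol barrier at ωB97M-V/def2-TZVP//B3LYP-D3(BJ)/def2-SVP in the gas phase, in electronic energy, above the complex of the two partners. How far have the two forming bonds come at the transition state? At the transition state the two forming bonds stand, on average, at 42% of their change in bond order; under 40% counts as early and over 60% as late, so it is central; the per cent of the stretch measures something else, the place on the way. The path has a single stage.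

The same pairs, C5 with C8 and O3 with C9, come next into view. 75% of the way along the stretch of the path in which the bonds change, the electronic energy at B3LYP-D3(BJ)/def2-SVP in the gas phase lies 4.8 kcal/mol above the complex of the two partners; C5-C8 measures 1.98 Å (bond order 0.64), O3-C9 measures 1.66 Å (0.75). From the point at 75% of that stretch the energy has 23.4 kcal/mol yet to fall to the minimum at the product end of the path. The step has a reaction energy of -18.6 kcal/mol at B3LYP-D3(BJ)/def2-SVP in the gas phase, in electronic energy, between the minima at the two ends of the path.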